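`O=[N+]([O-])/[CH:4]=[CH:3]/[CH:9]=[CH2:1].CC(=O)[C:8](C)=[CH2:2]`

Let us put the diene on the board and look at C4, the one position we vary. Four groups are tried there: nitro, chloro, fluoro and bromo, in `C=C/C=C/[N+](=O)[O-]`, `C=C/C=C/Cl`, `C=C/C=C/F` and `C=C/C=C/Br`. The partner is `[CH2:2]=[C:8](C)C(C)=O` in every member, an alkene with a methylene end, C2, and an inner carbon, C8, that bears a methyl group and an acetyl group. We take the nitro member as our drawing: `O=[N+]([O-])/[CH:4]=[CH:3]/[CH:9]=[CH2:1].CC(=O)[C:8](C)=[CH2:2]>>CC(=O)[C@@:8]1(C)[CH2:1][CH:9]=[CH:3][C@@H:4]([N+](=O)[O-])[CH2:2]1`.

All four members make the same changes. Two bonds form, C1-C8 and C4-C2, and no bond breaks outright. C9-C3 rises to a double bond, while C1-C9, C3-C4 and C8-C2 each drop to a single bond. The four diene carbons and the two alkene carbons close into a six-membered ring, and the products are `CC(=O)[C@@]1(C)CC=C[C@@H]([N+](=O)[O-])C1`, `CC(=O)[C@]1(C)CC=C[C@H](Cl)C1`, `CC(=O)[C@]1(C)CC=C[C@H](F)C1` and `CC(=O)[C@]1(C)CC=C[C@H](Br)C1`.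

Now, where does the difference sit? The group hangs directly on a reacting atom. C4 is one end of the diene, the atom that takes up the new bond to C2, and the other end, C1, is a plain methylene in all four members. In the drawn product, C4 stands between C3 and C2, with only C2 separating it from C8. As drawn, the members fall into two sets. In the chloro, fluoro and bromo members, C4 is bonded to a single atom that carries nothing further. In the nitro member, C4 is bonded to a nitrogen with a formal positive charge, and that nitrogen bears two oxygens, one of them with a formal negative charge.

What is open, then? How high does each barrier stand, and which other quantities change from member to member along with it?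

Before we write the first energy, we fix the convention: energies are given in electronic energy at ωB97M-V/def2-TZVP//B3LYP-D3(BJ)/def2-SVP in the gas phase, unless something else is named, and a barrier is counted from the separated molecules. We begin with a pair from the calculation: the barrier in electronic energy above the separated molecules at ωB97M-V/def2-TZVP//B3LYP-D3(BJ)/def2-SVP in the gas phase for the chloro member, 19.6 kcal/mol, is higher than that for the nitro member, 18.4 kcal/mol. For the remaining two, the barrier in electronic energy above the separated molecules at ωB97M-V/def2-TZVP//B3LYP-D3(BJ)/def2-SVP in the gas phase for the fluoro member, 19.2 kcal/mol, and that for the bromo member, 19.5 kcal/mol, are about the same. The four barriers cover a range of 1.2 kcal/mol between the lowest and the highest value of the barrier in electronic energy above the separated molecules at ωB97M-V/def2-TZVP//B3LYP-D3(BJ)/def2-SVP in the gas phase in the series.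

Next come the reaction energies, one ring closure at a time. We write a reaction energy for the nitro member of -43.9 kcal/mol in electronic energy between the separate, relaxed molecules of the two sides at ωB97M-V/def2-TZVP//B3LYP-D3(BJ)/def2-SVP in the gas phase at the top of the board. Beside it goes a reaction energy for the chloro member of -44.7 kcal/mol in electronic energy between the separate, relaxed molecules of the two sides at ωB97M-V/def2-TZVP//B3LYP-D3(BJ)/def2-SVP in the gas phase. Underneath we put a reaction energy for the fluoro member of -45.8 kcal/mol in electronic energy between the separate, relaxed molecules of the two sides at ωB97M-V/def2-TZVP//B3LYP-D3(BJ)/def2-SVP in the gas phase. The fourth line holds a reaction energy for the bromo member of -45.5 kcal/mol in electronic energy between the separate, relaxed molecules of the two sides at ωB97M-V/def2-TZVP//B3LYP-D3(BJ)/def2-SVP in the gas phase.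

Now we move to the saddle point itself, and we settle the terms for it: the bond orders are of Wiberg's kind, in the IAO basis and the charges are IAO charges, at B3LYP-D3(BJ)/def2-SVP. How far have the new bonds come there? In the calculation, the transition state is early in all four members. On average the two forming bonds stand at 35% of their change in bond order at the transition state of the nitro member, and on average the two forming bonds stand at 35% of their change in bond order at the transition state of the chloro member. On average the two forming bonds stand at 34% of their change in bond order at the transition state of the fluoro member, and on average the two forming bonds stand at 35% of their change in bond order at the transition state of the bromo member.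

Which of the two new bonds has come further in the chloro, fluoro and bromo members? Take the chloro case: at the transition state of the chloro member, C1-C8 is less advanced than C4-C2. The optimised structures continue the account: C4-C2 is further along than C1-C8 at the transition state of the fluoro member. We add the bromo case to the board: at the transition state of the bromo member, C1-C8 is less advanced than C4-C2.

How evenly do the bonds change at each saddle point? The computed structures carry a synchronicity of 0.78 at the transition state of the nitro member and a synchronicity of 0.75 at the transition state of the chloro member. Alongside these we note a synchronicity of 0.72 at the transition state of the fluoro member and a synchronicity of 0.75 at the transition state of the bromo member.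

One atom remains to look at, the one that bears the varied group. What charge does C4 carry at the transition state? In rising order of the charge on C4 at the transition state: the bromo member, -0.16 e; the chloro member, -0.11 e; the nitro member, -0.07 e; the fluoro member, 0.19 e.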